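Look at the drawn reaction, `c1cc(C#N)oc1C(=O)Nc1ccc(cc1N1CCCCC1)CCC[N:4](C)CC.[CH3:7][Cl:6]>>C[N+:4](CC)(CCCc1ccc(NC(c2oc(cc2)C#N)=O)c(N2CCCCC2)c1)[CH3:7].[Cl-:6]`, and begin with what sits on the reacting atoms. N4 carries a methyl group, an ethyl group and a propyl chain that runs to a benzene ring. C7 is a methyl carbon bonded to Cl6 and three hydrogens. The benzene ring also bears a piperidine ring and an amide nitrogen, and the amide carbonyl sits on a furan ring with a cyano group. Which bonds change? N4-C7 forms and C7-Cl6 breaks. The step is a displacement of halide from an alkyl halide by a tertiary amine.

What would you predict from the structures alone? The forecaster reasoned that two neutral partners would become an ion pair, with the charge separation paid for inside that pair. It reasoned that the alkyl groups on N4 should make the nitrogen more nucleophilic, and that the open methyl carbon should add only a small penalty. The forecaster expected the large substrate to help by stabilizing the growing dipole. It judged the amide hydrogen too distant to reach the chloride. The piperidine ring and the cyanofuran should count as remote too. The forecaster pictured a late transition state with C7-Cl6 stretched and N4-C7 well developed.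

Which lengths do you compare against? The calculation finds C7-Cl6 measuring 1.79 Å in the path's first minimum, and N4-C7 at 1.50 Å at the product end of the path. And at the saddle point? The optimised structure has lengths of 1.93 Å for N4-C7 and 2.33 Å for C7-Cl6 at the saddle. The guess of 2.02 Å for N4-C7 turned out 0.09 Å too long. Now the bond to chlorine: the forecast of 2.38 Å for C7-Cl6 was 0.05 Å too long.

The charges and the Wiberg bond orders come from GFN2-xTB. How far have the two bonds changed? The same structure shows N4-C7 with a bond order of 0.42 in the transition state and C7-Cl6 with a bond order of 0.50. Which partner gives electrons? The substrate has given up charge at the transition state, and the chloromethane has taken up charge at the transition state.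

How large is the barrier? OrbMol v2 (a neural network potential) gave both geometries and energies. Counting starts at the complex of the two partners, in gas-phase electronic energy, save where noted. For this step you get a barrier that comes to 28.8 kcal/mol. The blind guess of 24.0 kcal/mol for the barrier came out 4.8 kcal/mol too low. The path was traced from one initial conformer. The potential mimics ωB97M-V with def2-TZVPD.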